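Question: for the step `C[C:6](C)=[N+:3]=[N-:8].C[C:9]#[C:1]c1ccoc1>>C[C:6]1(C)[N:3]=[N:8][C:9](C)=[C:1]1c1ccoc1`, how far does the barrier differ from one level of theory to another?

Answer: two bonds have to be made, C6-C1 and N8-C9. No bond breaks as drawn: C6-N3 drops to a single bond, and C1-C9 drops to a double bond. N3-N8 is drawn double on both sides, and the formal charges on N3 and N8 are gone from the product. C6 carries two methyl groups, C9 carries one methyl group, and C1 carries the furan ring. C6 and N8 are the ends of the chain of three atoms, and C1 and C9 are the two carbons of the triple bond, so a ring closes through C6, N3, N8, C9 and C1. In the product, C6 has four single bonds, to its two methyl groups, N3 and C1.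

As drawn, from left to right, this step is a 1,3-dipolar cycloaddition of a diazo compound to an alkyne.

At the saddle point the reacting atoms form a ring of five atoms. This saddle point and the minima on both sides were optimised at B3LYP-D3(BJ)/def2-SVP, and each other level named here is a single point on those geometries.

The setting, unless another is named: electronic energy, B3LYP-D3(BJ)/def2-SVP, the gas phase, with a barrier measured from the separated molecules. What does the dispersion term do to the barrier? At B3LYP-D3(BJ)/def2-SVP, in electronic energy, the D3(BJ) dispersion term lowers the barrier, counted from the separated molecules, by 9.6 kcal/mol. Next comes B3LYP-D3(BJ)/6-31G(d), with another basis set. What happens to the barrier on going there? From B3LYP-D3(BJ)/def2-SVP to B3LYP-D3(BJ)/6-31G(d)//B3LYP-D3(BJ)/def2-SVP the barrier, counted from the separated molecules, falls by 1.5 kcal/mol; both barriers are in electronic energy in the gas phase. Then comes M06-2X/6-31G(d), with another functional on that same basis set. What does this last change do? From B3LYP-D3(BJ)/def2-SVP to M06-2X/6-31G(d)//B3LYP-D3(BJ)/def2-SVP the barrier, counted from the separated molecules, rises by 1.9 kcal/mol; both barriers are in electronic energy in the gas phase.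

How high is the barrier itself at each of these levels? On the geometries optimised at B3LYP-D3(BJ)/def2-SVP, the saddle point's and those of the minima on both sides, the barrier in electronic energy above the separated molecules in the gas phase comes to 11.0 kcal/mol at B3LYP-D3(BJ)/def2-SVP, 20.6 kcal/mol at B3LYP/def2-SVP, 9.5 kcal/mol at B3LYP-D3(BJ)/6-31G(d) and 12.9 kcal/mol at M06-2X/6-31G(d).

What remains open is the energy of the whole step, from the diazo compound and the alkyne to the closed ring. The step has a reaction energy that comes to -56.2 kcal/mol between the separate, relaxed molecules of the two sides, in electronic energy at B3LYP-D3(BJ)/def2-SVP in the gas phase. Beside it stands a reaction energy that comes to -45.9 kcal/mol between the separate, relaxed molecules of the two sides, in electronic energy at B3LYP/def2-SVP//B3LYP-D3(BJ)/def2-SVP in the gas phase. Next comes a reaction energy that comes to -59.9 kcal/mol between the separate, relaxed molecules of the two sides, in electronic energy at B3LYP-D3(BJ)/6-31G(d)//B3LYP-D3(BJ)/def2-SVP in the gas phase. The list closes with a reaction energy that comes to -61.7 kcal/mol between the separate, relaxed molecules of the two sides, in electronic energy at M06-2X/6-31G(d)//B3LYP-D3(BJ)/def2-SVP in the gas phase.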